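Look first at what is drawn, because everything you can say today starts there. The formyl member is `O=C[C:1]([CH:5]=[CH2:8])=[CH2:9].Fc1ccc(C[CH:3]=[O:4])cc1>>O=C[C:1]1=[CH:5][CH2:8][O:4][C@H:3](Cc2ccc(F)cc2)[CH2:9]1`. The methyl member keeps the same aldehyde, `[O:4]=[CH:3]Cc1ccc(F)cc1`, and takes the diene `[CH2:8]=[CH:5][C:1](=[CH2:9])C`. So what has been changed? One group on C1, formyl in one member and methyl in the other. Where does that group sit? C1 forms no new bond of its own, and it stands next to C9. Which bonds must form? C9-C3 forms at that end of the diene, and C8-O4 forms at the other end. C3-O4, C1-C9 and C5-C8 drop to single bonds, and C1-C5 rises to a double bond.

What might you make of that group from the structures alone? The forecaster reasoned that a carbonyl partner is electron-poor and that the diene with more density should be the faster one. Methyl was thought to be a mild donor that would feed density to C9. The forecaster expected the formyl group to drain density from the diene, and from C9 in particular. It reasoned that the frontier gap would widen and that C9-C3 would be harder to establish. The forecaster concluded that the methyl member would have the lower barrier and guessed a size for the gap.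

What follows is electronic energy at ωB97M-V/def2-TZVP on geometries from B3LYP-D3(BJ)/def2-SVP in the gas phase, with each barrier counted from the separated molecules, wherever nothing else is named. The blind forecast that the methyl member would have the lower barrier does not hold: the barrier in electronic energy above the separated molecules at ωB97M-V/def2-TZVP//B3LYP-D3(BJ)/def2-SVP in the gas phase for the methyl member, 24.6 kcal/mol, is higher than that for the formyl member, 22.2 kcal/mol. On the size of that gap, the blind forecast of 4.0 kcal/mol for the gap by which the methyl member would lie below the other, both barriers taken in electronic energy above the separated molecules at ωB97M-V/def2-TZVP//B3LYP-D3(BJ)/def2-SVP in the gas phase, came out 6.4 kcal/mol too large. Seen from the formyl side, the barrier in electronic energy above the separated molecules at ωB97M-V/def2-TZVP//B3LYP-D3(BJ)/def2-SVP in the gas phase of the formyl member lies 2.4 kcal/mol below that of the methyl member.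

Now open up each transition state. In both members the reacting atoms form a ring of six atoms, endo. Start with C9-C3, the bond that closes at the carbon next to C1, and then take C8-O4. Bond orders are Wiberg bond orders in the IAO basis, at B3LYP-D3(BJ)/def2-SVP. How long are these bonds, and how far has each one come? The two members are about the same in the C9-C3 distance, the C8-O4 distance, the share of its change in bond order that C9-C3 has made and the share of its change in bond order that C8-O4 has made, all at the transition state. Within the formyl member, C9-C3 is further along than C8-O4 at the transition state of the formyl member. And where on the path do you stand at the saddle point? The transition state is central in both members.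

Where does the step end? The reaction energy in electronic energy between the separate, relaxed molecules of the two sides at ωB97M-V/def2-TZVP//B3LYP-D3(BJ)/def2-SVP in the gas phase for the methyl member, -29.2 kcal/mol, is higher than that for the formyl member, -32.7 kcal/mol. Finally, turn to the functional that supplied the geometries, where the barrier in electronic energy above the separated molecules at B3LYP-D3(BJ)/def2-SVP in the gas phase for the formyl member, 15.0 kcal/mol, is lower than that for the methyl member, 18.7 kcal/mol.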